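The bonds to be made and broken carry their labels in `C[CH:6](C)[S:4][S@@:3](c1cc(F)cc(F)c1)=[O:1]>>C[C:6](C)=[S:4].Fc1cc(F)cc([S:3][OH:1])c1`: H6-O1 forms, H6-C6 breaks and S4-S3 breaks.

As drawn, from left to right, this step is a syn elimination of a thiosulfinate over five centres, giving a thiocarbonyl compound and a sulfenic acid.

What is the molecule on the left? It is `C[CH:6](C)[S:4][S@:3](=[O:1])c1cc(F)cc(F)c1`, with a sulfur-sulfur bond between S3 and S4. S3 carries O1, drawn with a double bond, and a benzene ring with two fluorine atoms, each meta to S3. S3 is drawn as a stereocentre.

What sits at the other sulfur? S4 is bonded to C6, and C6 bears two methyl groups and H6. The atoms O1, S3, S4, C6 and H6 form an open chain in the reactant, with O1 and H6 at its two ends.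

What is new on the right? Two molecules stand there. One is the thiocarbonyl compound `C[C:6](C)=[S:4]`. C6-S4 rises to a double bond in it, and C6 bears no hydrogen. The other is the sulfenic acid `[OH:1][S:3]c1cc(F)cc(F)c1`, where S3 bears the fluorinated ring and a single bond to O1, and O1 bears the former H6.

Measured from the reactant at its lowest located minimum, the two barriers share one level, B3LYP-D3(BJ)/def2-SVP in the gas phase, which also gave geometries and harmonic frequencies; in this class one molecule passes through the saddle point. The energy that vibrations keep at absolute zero, the zero-point energy, differs between starting point and saddle point: that difference is added to the electronic barrier. -3.9 kcal/mol: that is the correction of this step, whose barrier is 17.0 kcal/mol in electronic energy and 13.1 kcal/mol with zero-point energy. The corrections of 96 counted steps of the class have a median of -3.5 kcal/mol; four fifths lie from -3.9 kcal/mol to -3.3 kcal/mol; the step told here lies at the lower end of that range. To estimate a further step of this class, take 3.5 kcal/mol off its electronic barrier and expect to be within 0.4 kcal/mol, as for at least four in five counted steps. 17.0 kcal/mol less 3.5 kcal/mol leaves 13.5 kcal/mol; computed: 13.1 kcal/mol; the gap, 0.4 kcal/mol, lies inside the margin. A basis as small as def2-SVP describes oxidised sulfur poorly. This step's electronic barrier is better taken from ωB97M-V/def2-TZVP, which on the same geometries gives 29.7 kcal/mol.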